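`O=c1o[cH:2][c:3](C(F)(F)F)[cH:5][cH:1]1.c1ccc([C:6]#[CH:8])nc1`

What does a 2-pyridyl group on C6 do to the reaction `O=c1o[cH:2][c:3](C(F)(F)F)[cH:5][cH:1]1.c1ccc([C:6]#[CH:8])nc1>>O=C1O[C@H:2]2[C:3](C(F)(F)F)=[CH:5][C@@H:1]1[C:6](c1ccccn1)=[CH:8]2`, set beside the hydrogen member `O=c1o[cH:2][c:3](C(F)(F)F)[cH:5][cH:1]1.[CH:6]#[CH:8]>>O=C1O[C@@H:2]2[C:3](C(F)(F)F)=[CH:5][C@H:1]1[CH:6]=[CH:8]2`?

Two bonds have to be made, C1-C6 and C2-C8, and no bond has to be broken outright. Around them the drawn bonds shift: C5-C3 rises to a double bond, C1-C5 and C3-C2 drop to single bonds, and C6-C8 drops to a double bond.

In the ring partner `O=c1o[cH:2][c:3](C(F)(F)F)[cH:5][cH:1]1`, C1 stands next to the carbonyl carbon, C2 stands next to the ring oxygen, and C3, which carries the trifluoromethyl group, is joined to C2 and C5. This partner is the same in both members. The other partner is `c1ccc([C:6]#[CH:8])nc1` in one member and `[CH:6]#[CH:8]` in the other. Both new bonds run from the ring to this alkyne, and C6 and C8 end up as a two-carbon bridge between C1 and C2. The change sits on C6, an atom that gains a bond: 2-pyridyl there in one member, hydrogen in the other. C8 carries hydrogen in both members.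

That leaves these questions. How high is each barrier? How far has each of the two new bonds come at the transition state? How evenly do they change, and where does the step end?

The level is ωB97M-V/def2-TZVP//B3LYP-D3(BJ)/def2-SVP in the gas phase and the energies are given in electronic energy, unless something else is named; a barrier is counted from the separated molecules. For the effect of the group on C6, in the calculation going from the hydrogen member to the 2-pyridyl member lowers the barrier in electronic energy above the separated molecules at ωB97M-V/def2-TZVP//B3LYP-D3(BJ)/def2-SVP in the gas phase by 1.6 kcal/mol, from 22.6 kcal/mol to 21.0 kcal/mol.

Now each transition state, one bond at a time. Bond orders are Wiberg bond orders in the IAO basis, at B3LYP-D3(BJ)/def2-SVP. The group stands on C6. The bond to ask about next is C1-C6, the one that joins this carbon to the ring. The share of its change in bond order that C1-C6 has made at the transition state of the 2-pyridyl member, 19%, is smaller than that at the transition state of the hydrogen member, 30%. The other new bond, C2-C8, closes at the carbon with hydrogen in both members. The share of its change in bond order that C2-C8 has made at the transition state of the 2-pyridyl member, 47%, is larger than that at the transition state of the hydrogen member, 36%. Inside the 2-pyridyl member the two bonds can be read against each other: at the transition state of the 2-pyridyl member, C2-C8 is further along than C1-C6.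

What of the two bonds on average? The mean share of their change in bond order that the two forming bonds have made at the transition state of the hydrogen member, 33%, and that at the transition state of the 2-pyridyl member, 33%, are about the same. And how evenly do they change? The synchronicity at the transition state of the 2-pyridyl member, 0.56, is smaller than that at the transition state of the hydrogen member, 0.91. Where on the path does the saddle point stand? The transition state is early in both members.

At the end of the path stand the two products, and the reaction energy in electronic energy between the separate, relaxed molecules of the two sides at ωB97M-V/def2-TZVP//B3LYP-D3(BJ)/def2-SVP in the gas phase for the 2-pyridyl member, -44.1 kcal/mol, is lower than that for the hydrogen member, -41.0 kcal/mol. Beside the first pair of barriers stands a second, where the barrier in electronic energy above the separated molecules at B3LYP-D3(BJ)/def2-SVP in the gas phase for the hydrogen member, 18.4 kcal/mol, is higher than that for the 2-pyridyl member, 14.7 kcal/mol.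

Does the share of C2-C8 go along with the barrier in this pair?

In this pair the lower barrier in electronic energy above the separated molecules at ωB97M-V/def2-TZVP//B3LYP-D3(BJ)/def2-SVP in the gas phase goes with the larger share of its change in bond order that C2-C8 has made at the transition state.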